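How far has the new bond between the two chain ends come by the time this tetraene reaches its saddle point? I start with the drawing.

`COC/[C:3]([CH:7]=[CH2:1])=[CH:8]/[CH:11]=[CH:4]\[C:2](C)=[CH2:6]>>COC[C:3]1=[CH:7]/[CH2:1][CH2:6]\[C:2](C)=[CH:4]/[CH:11]=[CH:8]\1`

I read the left side atom by atom. C1 is a methylene end, double-bonded to C7. C7 is joined to C3. C3 carries the methoxymethyl group and is double-bonded to C8. C8 is joined to C11. C11 is double-bonded to C4, and C4 is joined to C2. C2 carries a methyl group and is double-bonded to C6, the second methylene end. I count four double bonds in one unbroken chain of eight carbons.

Now the right side. C1-C6 forms, and no bond breaks. The product ring holds eight carbons. C1-C7, C3-C8, C11-C4 and C2-C6 each drop to a single bond. C7-C3, C8-C11 and C4-C2 each rise to a double bond. Which groups sit beside the reacting ends? C2, next to C6, carries the methyl group. C7, next to C1, carries only hydrogen. The methoxymethyl group stands one atom further in, on C3.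

The step drawn here, read from left to right, is an 8 pi electrocyclic ring closure of an octatetraene. The overall barrier would be counted from the lowest conformer of the tetraene; the reactant end of the computed path is a coiled form of the chain that lies above that conformer, so a height counted from that end is smaller and is not the overall barrier of the reaction.

I have my questions. How long is the forming bond at the saddle point? What has happened to the double bonds along the chain? Where between the two ends does the structure lie?

I take the geometry now. The optimised saddle point has a single imaginary frequency of 289i cm-1. Its forming bond stands at C1-C6 at 2.35 Å at the transition state. Beside that I set C1-C6 at 1.53 Å at the product end of the path.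

Bond orders come next. The charges are IAO charges and the bond orders are of Wiberg's kind, in the IAO basis, at B3LYP-D3(BJ)/def2-SVP. The new bond shows a bond order of 0.28 for C1-C6 at the transition state. C1-C6 has covered 25% of the way to its product bond order. That settles my opening question.

I move along the chain. The bonds drawn single in the tetraene show a bond order of 1.30 for C7-C3, a bond order of 1.33 for C8-C11 and a bond order of 1.28 for C4-C2. The two outer double bonds show a bond order of 1.57 for C1-C7 and a bond order of 1.54 for C2-C6. The two inner ones show a bond order of 1.48 for C3-C8 and a bond order of 1.53 for C11-C4.

Where does that place the structure? The saddle point is early.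

How high is the climb along this path? Here the level is B3LYP-D3(BJ)/def2-TZVP//B3LYP-D3(BJ)/def2-SVP in the gas phase, energies are told in electronic energy with zero-point energy and a barrier is measured from the minimum at the reactant end of the path, save where something else is named. The calculation has a 2.7 kcal/mol barrier at B3LYP-D3(BJ)/def2-TZVP//B3LYP-D3(BJ)/def2-SVP in the gas phase, in electronic energy with zero-point energy, above the minimum at the reactant end of the path.

Where does the step end? It ends with a -19.3 kcal/mol reaction energy at B3LYP-D3(BJ)/def2-TZVP//B3LYP-D3(BJ)/def2-SVP in the gas phase, in electronic energy with zero-point energy, between the minima at the two ends of the path.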